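Let us start with what the drawing gives us: `C[C:6]#[N+:2][CH2-:3].CC[C:1]#[C:9]C>>CC[C:1]1=[C:9](C)[CH2:3][N:2]=[C:6]1C`. On the left-hand molecule, C6 carries a methyl group and is joined to N2, which bears the formal positive charge. N2 is joined in turn to C3, a methylene end with the formal negative charge. On the alkyne, C1 carries an ethyl group and C9 a methyl group. Reading across to the right, we find the new bonds C6-C1 and C3-C9, and the atoms C1, C9, C3, N2 and C6 make up a five-membered ring. C1-C9 and N2-C6 are each drawn triple on the left and double in that ring.

The step drawn here, read from left to right, is a 1,3-dipolar cycloaddition of a nitrile ylide to an alkyne.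

We locate the saddle point and the minima on both sides at B3LYP-D3(BJ)/def2-SVP, and we keep those structures for every other level, each of which is a single point on them. So we put two questions on the board. How high is the barrier of this step? And how far does that number differ from one level to the next?

The level is B3LYP-D3(BJ)/def2-SVP in the gas phase, the energies are given in electronic energy and a barrier is counted from the separated molecules, unless something else is named. The saddle point of this step stands at an 8.9 kcal/mol barrier above the separated molecules, in electronic energy at B3LYP-D3(BJ)/def2-SVP in the gas phase. Next on the board we write a 15.4 kcal/mol barrier above the separated molecules, in electronic energy at B3LYP/def2-SVP//B3LYP-D3(BJ)/def2-SVP in the gas phase. Beside it goes an 8.1 kcal/mol barrier above the separated molecules, in electronic energy at PBE0-D3(BJ)/def2-SVP//B3LYP-D3(BJ)/def2-SVP in the gas phase. We then add an 11.1 kcal/mol barrier above the separated molecules, in electronic energy at ωB97X-D/def2-SVP//B3LYP-D3(BJ)/def2-SVP in the gas phase. The last entry in this column is an 11.5 kcal/mol barrier above the separated molecules, in electronic energy at ωB97M-V/def2-TZVP//B3LYP-D3(BJ)/def2-SVP in the gas phase.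

Now the far end of the path, the ring against the two starting molecules. For the whole step we have a reaction energy of -90.8 kcal/mol between the separate, relaxed molecules of the two sides, in electronic energy at B3LYP-D3(BJ)/def2-SVP in the gas phase. The next entry is a reaction energy of -82.6 kcal/mol between the separate, relaxed molecules of the two sides, in electronic energy at B3LYP/def2-SVP//B3LYP-D3(BJ)/def2-SVP in the gas phase. Beside it stands a reaction energy of -101.2 kcal/mol between the separate, relaxed molecules of the two sides, in electronic energy at PBE0-D3(BJ)/def2-SVP//B3LYP-D3(BJ)/def2-SVP in the gas phase. Then comes a reaction energy of -99.0 kcal/mol between the separate, relaxed molecules of the two sides, in electronic energy at ωB97X-D/def2-SVP//B3LYP-D3(BJ)/def2-SVP in the gas phase. This column closes with a reaction energy of -94.7 kcal/mol between the separate, relaxed molecules of the two sides, in electronic energy at ωB97M-V/def2-TZVP//B3LYP-D3(BJ)/def2-SVP in the gas phase.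

Back to the barriers, in the same order of levels, and to the shifts against the level that gave us the structures. Set against B3LYP-D3(BJ)/def2-SVP, B3LYP/def2-SVP//B3LYP-D3(BJ)/def2-SVP raises the barrier, counted from the separated molecules, by 6.5 kcal/mol; both barriers are in electronic energy in the gas phase. We move down one row of the column. There, set against B3LYP-D3(BJ)/def2-SVP, PBE0-D3(BJ)/def2-SVP//B3LYP-D3(BJ)/def2-SVP moves the barrier, counted from the separated molecules, by 0.8 kcal/mol: the two values count as about the same; both barriers are in electronic energy in the gas phase. On the next row, set against B3LYP-D3(BJ)/def2-SVP, ωB97X-D/def2-SVP//B3LYP-D3(BJ)/def2-SVP raises the barrier, counted from the separated molecules, by 2.2 kcal/mol; both barriers are in electronic energy in the gas phase. And on the last row of the board, set against B3LYP-D3(BJ)/def2-SVP, ωB97M-V/def2-TZVP//B3LYP-D3(BJ)/def2-SVP raises the barrier, counted from the separated molecules, by 2.6 kcal/mol; both barriers are in electronic energy in the gas phase.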